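Whoever forecast this step could see the drawn structures, the bonds that change, the level and the medium, and could see no number from the calculation. The step as drawn is `COC[N:5]=[N+:7]=[N-:2].Fc1ccccc1[C:6]#[CH:4]>>COC[n:5]1[n:7][n:2][c:6](-c2ccccc2F)[cH:4]1`. As drawn, from left to right, this step is a 1,3-dipolar cycloaddition of an azide to an alkyne. Partner A is `COC[N:5]=[N+:7]=[N-:2]`, which bears N2, N5 and N7, and partner B is `[CH:4]#[C:6]c1ccccc1F`, which bears C4 and C6.

Start with the drawing. On partner A a chain of three nitrogens hangs from a methylene that carries a methoxy group: N5 is attached to that methylene, N7 is the middle nitrogen and N2 is the outer end. On partner B the two carbons of the triple bond are C4, which carries the hydrogen, and C6, which carries the benzene ring with a fluorine next to the point of attachment. N5-C4 and N2-C6 are the two new bonds. The product holds a five-membered ring of three nitrogens and two carbons, with the methoxymethyl group on one nitrogen and the fluorophenyl ring on one carbon.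

The forecaster reasoned that N5 would meet an open end at C4, while N2 would have to reach the carbon that bears the aryl group. It expected N2-C6 to be the longer of the two new bonds at the transition state. The forecaster thought the fluorine should pull electron density mildly. It also thought the alkoxymethyl group on the azide would donate only weakly. The forecaster expected a slow step all the same, and it judged that the aryl group on C6 should add to the barrier. The forecaster pictured both new bonds as substantially engaged at the transition state. It concluded that the transition state should be central. It also guessed a length for each new bond and a height for the barrier.

Now the computed structures. The level is ωB97M-V/def2-TZVP//B3LYP-D3(BJ)/def2-SVP in the gas phase, the energies are given in electronic energy and a barrier is counted from the separated molecules, unless something else is named. Along the path the bonds change in one stage. The saddle point has N5-C4 measuring 2.07 Å at the transition state. The forecast of 2.15 Å for N5-C4 was 0.08 Å too long, which counts as a hit. On the aryl side the optimised structure has N2-C6 measuring 2.31 Å. The forecast of 2.30 Å for N2-C6 was 0.01 Å too short, which counts as a hit. For scale, the path ends with N5-C4 measuring 1.36 Å at the product end of the path and N2-C6 measuring 1.37 Å.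

How far have the bonds come? Charges are IAO charges and bond orders are Wiberg bond orders in the IAO basis, at B3LYP-D3(BJ)/def2-SVP. The new bonds carry a bond order of 0.34 for N5-C4 at the transition state and a bond order of 0.25 for N2-C6. Inside the partners stand a bond order of 2.19 for N7-N2 and a bond order of 2.48 for C4-C6. N5-C4 has covered 27% of the way to its product bond order, and N2-C6 has covered 19% of the way to its product bond order. The two forming bonds have made 23% of their change in bond order on average. The blind forecast that the transition state would be central does not hold: the transition state is early.

Next, the electrons. On the azide side the calculation has N5 with a charge of -0.33 e at the reactant end of the path and N5 with a charge of -0.21 e at the transition state. On the alkyne side stand C4 with a charge of -0.21 e at the reactant end of the path and C4 with a charge of -0.18 e at the transition state. Between the two molecules the orbitals give a gap of 6.0 eV from the HOMO of partner A to the LUMO of partner B at B3LYP-D3(BJ)/def2-SVP and a gap of 5.8 eV from the HOMO of partner B to the LUMO of partner A at B3LYP-D3(BJ)/def2-SVP.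

The step as a whole carries a -77.0 kcal/mol reaction energy at ωB97M-V/def2-TZVP//B3LYP-D3(BJ)/def2-SVP in the gas phase, in electronic energy, between the separate, relaxed molecules of the two sides. Then there is the cost of reaching the transition state. The electronic distortion energy of partner B at B3LYP-D3(BJ)/def2-SVP in the gas phase, 8.3 kcal/mol, is smaller than that of partner A, 18.5 kcal/mol. The 18.5 kcal/mol of electronic energy to distort partner A, the 8.3 kcal/mol of electronic energy to distort partner B and the electronic interaction energy of -13.0 kcal/mol between them add up to the barrier of 13.8 kcal/mol in electronic energy above the separated molecules at B3LYP-D3(BJ)/def2-SVP in the gas phase. What remains is the height of the barrier on the same structures. Level after level on the same structures (the saddle point and the minima on both sides, from B3LYP-D3(BJ)/def2-SVP), the barrier in electronic energy above the separated molecules in the gas phase reads 13.8 kcal/mol at B3LYP-D3(BJ)/def2-SVP, 19.8 kcal/mol at B3LYP/6-31G(d), 18.3 kcal/mol at B3LYP-D3(BJ)/def2-TZVP, 17.4 kcal/mol at PBE0-D3(BJ)/def2-TZVP and 19.6 kcal/mol at ωB97M-V/def2-TZVP. The blind forecast of 25.0 kcal/mol for the barrier in electronic energy above the separated molecules at ωB97M-V/def2-TZVP//B3LYP-D3(BJ)/def2-SVP in the gas phase was 5.4 kcal/mol too high.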